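The oxazol-2-yl member is drawn as `CC(C)/[CH:2]=[S+:9]/[O-:5].C[C:8](c1ncco1)=[CH2:1]>>CC(C)[C@@H:2]1[S:9][O:5][CH2:1][C@:8]1(C)c1ncco1`, and the ethyl member as `CC(C)/[CH:2]=[S+:9]/[O-:5].CC[C:8](C)=[CH2:1]>>CC[C@:8]1(C)[C@H:2](C(C)C)[S:9][O:5][CH2:1]1`. Read from left to right, both reactions drawn here are of one class: each is a 1,3-dipolar cycloaddition of a sulfine (a thiocarbonyl oxide) to an alkene.

Both reactions share the same sulfine: an isopropyl group and a hydrogen sit on C2, C2 is double-bonded to S9, and S9 carries the formal positive charge and is bonded to O5, which carries the formal negative charge. Both alkenes end in a methylene carbon, C1, double-bonded to C8, and C8 bears a methyl group in each. Two bonds form in each reaction: C2-C8 and O5-C1. No bond breaks as drawn. C2-S9 drops to a single bond, and C8-C1 drops to a single bond. The group that is changed is the other substituent on C8: in the oxazol-2-yl member it is a five-membered ring with one oxygen and one nitrogen, attached through the ring carbon between them; in the ethyl member it is a two-carbon chain. This group stands directly on a reacting atom, C8, an end of the new C2-C8 bond. Each product is a saturated five-membered ring running C2, S9, O5, C1, C8, with sulfur and oxygen adjacent. In it C8 carries the methyl group and the changed group, and C2 carries the isopropyl group and a hydrogen. C2 and C8 are stereocentres, each drawn with a defined configuration.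

Each structure is the one optimised in the gas phase, with the solvent model added by a single-point calculation; a barrier means, for both members, the height above the separated molecules; a gap is called only where it is larger than 1.0 kcal/mol; all barriers here are electronic energies from one level, B3LYP-D3(BJ)/def2-SVP. In the gas phase one finds a barrier of 6.4 kcal/mol for the oxazol-2-yl member and of 12.5 kcal/mol for the ethyl member; the gap is 6.1 kcal/mol, and the lower barrier is the oxazol-2-yl member's. In a conductor-like polarizable continuum model of toluene the barrier is 8.0 kcal/mol for the oxazol-2-yl member and 13.6 kcal/mol for the ethyl member; between the two lies a gap of 5.6 kcal/mol, the oxazol-2-yl member being the lower. Set against the gas phase, the conductor-like model of toluene moves the oxazol-2-yl member's barrier by +1.6 kcal/mol and the ethyl member's by +1.1 kcal/mol; taken as the ethyl member's barrier less the oxazol-2-yl member's, the gap is +6.1 kcal/mol in the gas phase and +5.6 kcal/mol in the conductor-like model of toluene, a move of 0.5 kcal/mol. Across 436 counted pairs of 356 reactions in this class, a single barrier moves by a median of 1.2 kcal/mol, the gap of a pair by a median of 0.3 kcal/mol, signs left aside; eight of ten gaps stay within 0.6 kcal/mol; the order that is called in the gas phase, in 297 pairs, stands in the conductor-like model of toluene in 272, is turned round in none and is too close to call in 25; the count takes in this pair too. When a further pair of the class is taken up, the gap in the conductor-like model of toluene is estimated as the gap in the gas phase, plus or minus 0.6 kcal/mol in eight cases of ten; the barriers themselves move at least twice as far: 1.2 kcal/mol in the median against 0.3 kcal/mol; these numbers leave aside how near the continuum model comes to the truth. This pair's own move of the gap, 0.5 kcal/mol, lies within the 0.6 kcal/mol that covers eight cases of ten; and the order stands: the lower barrier is the oxazol-2-yl member's in the gas phase and in the conductor-like model of toluene.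

How often such an estimate holds was counted on some computed cases of the class; for further cases it may hold less often.

Oxidised sulfur needs a larger basis than def2-SVP. B3LYP-D3(BJ)/def2-SVP puts the gas-phase barriers too low: on the same geometries ωB97M-V/def2-TZVP gives 18.4 kcal/mol for the oxazol-2-yl member and 24.1 kcal/mol for the ethyl member.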